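Read from the drawing `COB(OC)[C:1]1=[CH:11][C@@H:9]2[C:5](C)=[CH:4][C@H:10]1[C:2](=O)[O:3]2>>COB(OC)[c:1]1[cH:10][cH:4][c:5](C)[cH:9][cH:11]1.O=[C:2]=[O:3]`, the bonds to account for are C10-C2 and C9-O3, and both have to break. The step drawn here, read from left to right, is a retro-Diels-Alder loss of carbon dioxide from the bicyclic adduct of a 2-pyrone and an alkyne. The left side is one molecule, a bicycle with C9 and C10 as its bridgeheads. Three two-atom bridges join these bridgeheads: C1 and C11, C4 and C5, and C2 and O3. The third bridge is a lactone link, in which C2 carries a carbonyl oxygen and is bonded to O3. C1-C11 and C4-C5 are drawn as carbon-carbon double bonds. C10 and C9 each carry one hydrogen and are stereocentres. Next to C10, C1 bears a dimethoxyboryl group; next to C9, C5 bears a methyl group. The right side is two molecules. One is carbon dioxide, made up of C2, O3 and the carbonyl oxygen. The other is the dimethyl ester of para-tolylboronic acid, whose benzene ring consists of the two carbon bridges and the two bridgeheads, with C1 and C5 opposite each other. Between atoms that were apart in the reactant, the drawing shows no new bond. O3-C2 rises to a double bond in carbon dioxide. C10-C4, C10-C1, C5-C9 and C9-C11, drawn single in the bicycle, gain double-bond character as bonds of the benzene ring. C1-C11 and C4-C5 become bonds of that same ring. The stereocentres at C9 and C10 are gone on the product side. Energies, geometries and harmonic frequencies alike come from B3LYP-D3(BJ)/def2-SVP, gas phase; a reaction energy here is the product side's energy less the reactant side's, taken between the separate, relaxed molecules of the two sides; throughout this class one molecule becomes two; 298.15 K, every species an ideal gas at 1 atm. In electronic energy the reaction energy is -43.1 kcal/mol, in free energy -57.9 kcal/mol: this step's correction comes to -14.8 kcal/mol. -13.5 kcal/mol is the entropy term by itself: splitting one molecule into two trades vibration for translation and rotation; the remaining -1.3 kcal/mol of the correction comes from zero-point energy and thermal enthalpy. Over 8,144 computed steps of every class in which one molecule becomes two (up to 24 non-hydrogen atoms), around a median of -15.1 kcal/mol, four in five of the corrections lie from -17.1 kcal/mol to -13.3 kcal/mol; for a similar step of a class not counted here: take 15.1 kcal/mol off its electronic reaction energy; margin 2.0 kcal/mol. That margin comes from the steps counted, most of which lose a small molecule, and does not hold for every class: many steps that split a molecule take off about 18 kcal/mol. For the 367 steps counted in this class alone the correction has a median of -13.5 kcal/mol and spans -14.4 kcal/mol to -12.9 kcal/mol in four cases of five; the step told here stands under that range. The class's rule gives a further step's reaction energy in free energy as its electronic reaction energy less 13.5 kcal/mol, give or take 0.9 kcal/mol, that range's farthest reach from its median; a margin here is on the correction alone, not on the reaction energy's own accuracy. The coarser rule, worked on this step, gives -58.2 kcal/mol where the calculation has -57.9 kcal/mol: 0.3 kcal/mol apart, inside the coarser rule's margin of 2.0 kcal/mol. Worked with the class's median, -43.1 kcal/mol less 13.5 kcal/mol comes to -56.6 kcal/mol, 1.3 kcal/mol from the computed -57.9 kcal/mol, outside the class's margin of 0.9 kcal/mol; on this step the rule by the count of molecules is the closer of the two.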